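`C/[N+:7]([CH2-:3])=[CH:4]\C#N.C[C:8]#[C:9]C#N`

Bonds to make: C4-C9 and C3-C8. Bonds to break outright: none, going by the drawing of `C/[N+:7]([CH2-:3])=[CH:4]\C#N.C[C:8]#[C:9]C#N>>C[N:7]1[CH2:3][C:8](C)=[C:9](C#N)[C@H:4]1C#N`. The step drawn here, read from left to right, is a 1,3-dipolar cycloaddition of an azomethine ylide to an alkyne.

Left side first, the ylide. N7 carries a methyl group and a formal positive charge, and it is joined to two carbon ends. C3 is a methylene end with the formal negative charge. C4, the other end, carries one hydrogen and a cyano group and holds the carbon-nitrogen double bond. The two formal charges cancel, and the ylide is neutral overall.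

Then the partner, the alkyne, with no formal charges at all. Its triple bond is C9-C8; C8 carries a methyl group and C9 a cyano group.

Product side: one neutral five-membered ring with one nitrogen atom. Reading round it gives N7, C3, C8, C9, C4 and back to N7. C9-C8 drops to a double bond, and the ylide's carbon-nitrogen double bond is a single bond here. N7 has lost its formal charge, and C3 is a ring methylene with none. C4 is a stereocentre, drawn with one definite configuration.

One set of geometries, optimised at B3LYP-D3(BJ)/def2-SVP, serves both levels; all energies are electronic energies in the gas phase; reaction energies are differences between the separate, relaxed molecules of the two sides. This step's reaction energy is -69.8 kcal/mol at B3LYP-D3(BJ)/def2-SVP and -77.3 kcal/mol at ωB97M-V/def2-TZVP; the shift is -7.5 kcal/mol. Within the class, over 482 counted steps, the shift has a median of -3.8 kcal/mol, eight of ten from -5.5 kcal/mol to -1.4 kcal/mol; among those counted, this step lies under that span. Given a further step of the class, take 3.8 kcal/mol off the value at B3LYP-D3(BJ)/def2-SVP, and the result estimates its reaction energy at ωB97M-V/def2-TZVP, usually to within 2.4 kcal/mol, that span's farthest reach from its median; that margin is on the change of level alone. Applied to this step, the rule turns -69.8 kcal/mol into -73.6 kcal/mol (less 3.8 kcal/mol), against -77.3 kcal/mol at ωB97M-V/def2-TZVP; 3.7 kcal/mol apart, outside the margin.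

How often such an estimate holds was counted on some computed cases of the class; for further cases it may hold less often.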